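The groups around the reacting atoms can be read off the step as drawn: `c1cc2C([C@H](COc2cc1O)c1c[c:10](CC=C(C)C)[c:5](OC)[cH:7][c:1]1[O:6][C:8](C)([CH:3]=[CH2:9])C)=O>>CO[C:5]1[C@H:7]([CH2:9][CH:3]=[C:8](C)C)[C:1](=[O:6])C([C@@H]2C(=O)c3ccc(O)cc3OC2)=C[C:10]=1CC=C(C)C`.

In the reactant, O6 joins ring carbon C1 to C8, and C8 carries two methyl groups and a vinyl group made of C3 and C9. Ring carbon C7, next to C1, carries a hydrogen. Its other neighbour, C5, carries a methoxy group, and C10, next to C5, bears a prenyl chain. The ring carbon on the far side of C1 holds a fused bicyclic ketone.

Which bonds have to change? C9-C7 forms and C8-O6 breaks. O6-C1, C3-C8 and C5-C10 each rise to a double bond, while C9-C3, C1-C7 and C7-C5 each drop to a single bond. The change drawn is a Claisen shift of an allyl aryl ether.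

What would one expect from these groups? The forecaster reasoned that the two methyl groups on C8 would weaken C8-O6 and let it stretch early. It expected them to lower the barrier relative to a simple allyl aryl ether. The forecaster thought that the methoxy group on C5 would help a little. The forecaster pictured a dissociative transition state, with an allyl-like fragment attached to a phenoxyl-like ring. One would then expect C8-O6 to be strongly stretched at the transition state and C9-C7 to be long.

How long are the two bonds in the calculation? The breaking bond has C8-O6 of length 1.46 Å in the path's first minimum. The optimised structure of the saddle point has C9-C7 at 2.20 Å and C8-O6 at 2.16 Å in the transition structure. The finished bond has C9-C7 at 1.57 Å at the end of the path. The blind guess of 2.50 Å for C9-C7 in the transition structure came out 0.30 Å too long. On the breaking side, the guess of 2.30 Å for C8-O6 turned out 0.14 Å too long.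

The next question concerns the bonds that change in strength. GFN2-xTB gave the Wiberg bond orders. The two reacting bonds show a C9-C7 bond order of 0.32 at the saddle and a C8-O6 bond order of 0.25. The bond to the oxygen on the ring shows an O6-C1 bond order of 1.44. The allyl unit shows a C3-C8 bond order of 1.40 and a C9-C3 bond order of 1.50. Within the ring stand a C1-C7 bond order of 1.19, a C7-C5 bond order of 1.24 and a C5-C10 bond order of 1.44.

What is the barrier? Values are gas-phase electronic energy, counted from the starting minimum, unless said otherwise. Coordinates and energies rest on a neural network potential named OrbMol v2. The reactant faces a barrier that comes to 33.6 kcal/mol. The blind guess of 30.0 kcal/mol for the barrier was 3.6 kcal/mol too low. The path was traced from a single initial conformer.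

Where does the step finish? The calculation yields a reaction energy that comes to 6.4 kcal/mol from start to end of the path. The potential approximates ωB97M-V/def2-TZVPD. One shift fitted to DFT on similar steps lowered the energy of the saddle point by three tenths of a kcal/mol.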